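Question: in the step `C/[CH:7]=[C:8](\C)N[NH:6][CH:4]=O>>C[CH:7]([CH:4]=O)[C:8]1(C)N[NH:6]1`, which bonds change between which atoms, how high is the barrier, and what margin belongs to a further step of its class?

The bonds change in a ring of four atoms at the saddle point: C4, C7, C8 and N6. In this step a carbon-carbon bond forms, a carbon-nitrogen bond forms, a carbon-nitrogen bond breaks and a carbon-carbon double bond becomes a single bond; the steps of its class, steps that start from one molecule, taken from two public data sets and computed anew, all share this pattern of bonds between the same elements. Membership goes by the changing bonds and by which of them share an atom, not by what else the molecule bears; the largest member has 10 non-hydrogen atoms.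

The reactant is an open chain. C7 bears a hydrogen and a methyl group and is double-bonded to C8. C8 bears a methyl group and a nitrogen with its own hydrogen. That nitrogen is bonded to N6, which bears a hydrogen and the formyl group. C4 is the formyl carbon, with its hydrogen and its double bond to oxygen. In the step, N6-C4 breaks and C4-C7 forms, which places the formyl group on C7. N6-C8 forms in the same step, and C8-C7 drops to a single bond. New in the product is a three-membered ring of C8, N6 and the other nitrogen. C8 now bears two nitrogens, a methyl group and C7, and C7 bears a hydrogen, a methyl group, the formyl group and C8.

The two barriers told here count from the minimum at the reactant end of the path; in this class one molecule passes through the saddle point; all at B3LYP-D3(BJ)/def2-SVP in the gas phase, the geometries and harmonic frequencies too. At absolute zero the vibrations still hold energy, the zero-point energy; its change up to the saddle point corrects the electronic barrier. This step's barrier is 70.8 kcal/mol in electronic energy and 69.5 kcal/mol with zero-point energy: a correction of -1.3 kcal/mol. The class is counted over 180 steps: their median correction is -2.0 kcal/mol, and four in five of them fall between -3.8 kcal/mol and -1.2 kcal/mol; the step told here lies inside that range. With 2.0 kcal/mol taken off, the electronic barrier met the barrier with zero-point energy within 1.8 kcal/mol in at least four of five counted steps; the same serves for a further step of the class. Checked on this step itself: 68.8 kcal/mol from the rule, 69.5 kcal/mol from the calculation, a distance of 0.7 kcal/mol, inside the margin.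

How often such an estimate holds was counted on some computed cases of the class; for further cases it may hold less often.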